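How does `NCO` hand two hydrogens to the carbonyl group of `CN(C)C(=O)O` in a single step?

Begin with what the drawn structures demand. In `N[CH2:2][OH:1]` the carbon C2 carries an amino group, the hydrogen H2 and the hydroxyl oxygen O1, which holds H1. In `CN(C)[C:3](O)=[O:6]` the carbon C3 carries a dimethylamino group, a hydroxyl group and the doubly bonded oxygen O6. The products are `NC=O` and `CN(C)C(O)O`.

Which bonds change? C2-H2 breaks and O1-H1 breaks. H2-C3 forms and H1-O6 forms. C2-O1 rises to a double bond, and C3-O6 drops to a single bond. So one hydrogen goes from carbon to carbon and the other from oxygen to oxygen.

What shape does that impose at the saddle point? The reacting atoms C2, H2, C3, O6, H1 and O1 form a ring of six atoms. Each of the two hydrogens sits between the atom that gives it up and the atom that receives it.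

That leaves open questions. Where does each hydrogen stand between its two heavy atoms? Have the two transfers come equally far? How high is the barrier?

The saddle point and the energies are the RGD1 data set's: electronic energies at B3LYP-D3/TZVP in the gas phase, each side as the set optimised it, each molecule on its own. The set assigned the saddle point to this reaction with a trained classifier and reports no path followed from it at a DFT level. Bond orders (Wiberg, IAO basis) and IAO charges are ours, at B3LYP-D3(BJ)/def2-SVP on the set's geometries.

Where are the hydrogens? The optimised saddle point has H2-C3 at 1.41 Å and H1-O6 at 1.05 Å and C2-H2 at 1.36 Å and O1-H1 at 1.46 Å at the transition state.

How do the bond orders divide H2 between its two carbons? The calculation finds a bond order of 0.48 for C2-H2 and a bond order of 0.41 for H2-C3. On these two bonds, C2-H2 and H2-C3 are about equally far along at the transition state.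

And H1 between the two oxygens? Here the bond orders give a bond order of 0.23 for O1-H1 at the transition state and a bond order of 0.63 for H1-O6.

How do the two transfers compare? Across the ring, at the transition state, H1-O6 is further along than H2-C3, and O1-H1 is further along than C2-H2 at the transition state. In shares of change, H1-O6 has made 74% of its change in bond order at the transition state, while H2-C3 has made 46% of its change in bond order.

What of the two carbon-oxygen bonds in the ring? The computed values are a bond order of 1.37 for C2-O1 and a bond order of 1.14 for C3-O6.

Which side does the saddle point look like? By the shares, on average the four forming and breaking bonds stand at 60% of their change in bond order, and the saddle point is late.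

How high is the climb? The energies yield a barrier above the separate reactants that comes to 37.5 kcal/mol.

How do the two sides compare? Between reactants and products stands a 12.8 kcal/mol reaction energy.

And the way back? For the back reaction there is a reverse barrier of 24.7 kcal/mol above the separate products.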